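Take the step as drawn, from `C[C:2]1([OH:4])OC[C:7](=O)[NH:8]1` to `[H]/[N:8]=[C:2](\C)OC[C:7](=O)[OH:4]`. Steps of two public data sets, computed anew, with the same pattern of forming, breaking and order-changing bonds between the same elements make up its class. Start with the reactant and with what sits at the reacting atoms. C2 is a ring carbon with four single bonds: one to a methyl group, one to the hydroxyl oxygen O4, one to N8 and one to the ring oxygen. N8 carries a hydrogen and links C2 to C7. C7 is the carbonyl carbon of the amide group in the ring, and its other neighbour is a methylene carbon, which leads on to the ring oxygen. How big is that ring? Count C2, the ring oxygen, the methylene carbon, C7 and N8: you get five atoms.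

What has to happen to reach the product? Look at where O4 stands on each side of the arrow. On the left it is bonded to C2; on the right it is bonded to C7. C2-O4 breaks and C7-O4 forms. And which bond of the ring is lost? N8-C7 breaks, and that opens the ring. C2-N8 rises to a double bond. What stays as it was? The methyl group, the methylene carbon, the carbonyl oxygen and the former ring oxygen all keep their bonds. At the saddle point, the reacting atoms C2, O4, C7 and N8 form a ring of four atoms.

The product is an open chain. C7 now bears O4 with its hydrogen, as part of a carboxylic acid group, and C2 bears a double bond to N8, which keeps its own hydrogen.

Counted from the minimum at the reactant end of the path: electronic energies, gas phase, geometries from B3LYP-D3(BJ)/def2-SVP throughout. 57.4 kcal/mol at B3LYP/def2-SVP, 57.1 kcal/mol at B3LYP-D3(BJ)/def2-SVP: this step's barrier moves by -0.3 kcal/mol between the two. Among the 143 steps of its class computed alike the median move is -0.3 kcal/mol; between -1.0 kcal/mol and +0.3 kcal/mol lie eight of ten: this step lies inside that span. Between B3LYP/def2-SVP and B3LYP-D3(BJ)/def2-SVP the class's median move is small, -0.3 kcal/mol: on a next step of this class computed alike it is the allowance that counts: 0.7 kcal/mol around the barrier at B3LYP/def2-SVP with the median added, as in eight of ten or more of these steps. For this step too the sum came within the allowance: 57.1 kcal/mol, 0.0 kcal/mol from its barrier at B3LYP-D3(BJ)/def2-SVP; taken as it is, the barrier at B3LYP/def2-SVP misses that at B3LYP-D3(BJ)/def2-SVP by 0.3 kcal/mol; this step is itself among the 143 steps counted.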